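`[CH:5]#[CH:2].C1CC([S:1][OH:6])C1>>C1CC([S@:1]([CH:2]=[CH2:5])=[O:6])C1`

`[CH:5]#[CH:2].c1coc([S:1][OH:6])c1>>c1coc([S@@:1]([CH:2]=[CH2:5])=[O:6])c1`

One class holds both reactions shown: taken from left to right as drawn, either one is a syn addition of a sulfenic acid to an alkyne over five centres, giving the vinyl sulfoxide.

Both reactions start from the same alkyne, with C5 and C2 as its two carbons, and in both the partner is a sulfenic acid in which S1 carries O6 and O6 carries H6. The right-hand side of each reaction holds one molecule, a vinyl sulfoxide. C2-S1 and C5-H6 are new bonds there, and O6-H6 is lost. C5-C2 is drawn as a triple bond on the left and a double bond on the right. The sulfur-oxygen bond is drawn single on the left and double on the right. The one group that is changed sits directly on S1, on both sides of the arrow. In the cyclobutyl member it is a four-membered carbon ring, joined to S1 through a ring carbon. In the 2-furyl member it is a five-membered ring of four carbons and one oxygen, joined to S1 through the ring carbon next to that oxygen.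

Reactants and products keep their gas-phase structures, and the solvent model is applied to these in a single-point calculation; the four reaction energies are electronic energies, computed at B3LYP-D3(BJ)/def2-SVP; right-hand side less left-hand side, taken between the separate, relaxed molecules of the two sides: that is either member's reaction energy; two reaction energies within 1.0 kcal/mol of each other are too close to call; otherwise the more negative one is named as the lower.

The reaction energies in the gas phase are -29.4 kcal/mol (the cyclobutyl member) and -21.5 kcal/mol (the 2-furyl member): a difference of 7.9 kcal/mol, and the cyclobutyl member lies lower.

In a conductor-like polarizable continuum model of acetonitrile the cyclobutyl member shows a reaction energy of -28.1 kcal/mol, the 2-furyl member one of -19.2 kcal/mol: a difference of 8.9 kcal/mol, and the cyclobutyl member lies lower.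

The difference, the 2-furyl member's reaction energy less the cyclobutyl member's, is what a formal exchange would cost or give: the 2-furyl member's reaction forwards together with the cyclobutyl member's backwards.

From the gas phase to the conductor-like model of acetonitrile, +1.3 kcal/mol is the shift of the cyclobutyl member's reaction energy and +2.3 kcal/mol that of the 2-furyl member's; the difference was +7.9 kcal/mol and becomes +8.9 kcal/mol: a change of 1.0 kcal/mol.

In this class, where 217 pairs of 172 reactions are counted, the median shift of a reaction energy is 0.7 kcal/mol in size, the median change of a difference 0.5 kcal/mol; eight in ten differences change by 0.9 kcal/mol or less; 144 pairs can be ranked in the gas phase, and in the conductor-like model of acetonitrile the ranking is unchanged in 133, reversed in none and lost, as too close, in 11; this pair is part of that count.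

Given a further pair from this class, the difference in the gas phase serves as the estimate in the conductor-like model of acetonitrile, to within 0.9 kcal/mol eight times out of ten; of the 144 ranked pairs the ranking survives in 133; single reaction energies are shifted more, but less than twice as much: 0.7 kcal/mol against 0.5 kcal/mol in the median; the 0.9 kcal/mol reflects how the differences scatter, not how accurate the continuum model is.

This pair's own difference changes by 1.0 kcal/mol between the two settings, outside the rule's 0.9 kcal/mol; the ranking is the same both times: the cyclobutyl member lies lower in the gas phase and in the conductor-like model of acetonitrile.

How often such an estimate holds was counted on some computed cases of the class; for further cases it may hold less often.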